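Which bonds have to be made and broken in `C[CH:8]=[O:2].C=[N:5][CH:4](C)C>>C=[N:5][CH:8](C)[O:2][CH:4](C)C`? N5-C8 and C4-O2 have to form, C4-N5 has to break, and C8-O2 drops to a single bond. A class means here the same pattern of bonds that form, break or change their order, between the same elements; its members are steps of two public data sets, computed anew.

What are the two molecules? `C[CH:8]=[O:2]` is acetaldehyde. Its carbonyl carbon C8 is double-bonded to O2 and bears one hydrogen and a methyl group. `C=[N:5][CH:4](C)C` is an imine. Its nitrogen N5 carries a methylene group through a double bond and the isopropyl carbon C4 through a single bond. C4 bears one hydrogen and two methyl groups. Every atom in both molecules is drawn without a formal charge.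

Which atoms take part, and which stand aside? The isopropyl group passes from N5 to O2, and C4 keeps its hydrogen and both methyl groups. N5 takes up C8 in its place. The double bond from N5 to the methylene carbon stands on both sides of the reaction as drawn, and no hydrogen changes its atom.

What do the reacting atoms form at the saddle point? N5, C8, O2 and C4 form a ring of four atoms there, and each of the four bonds named at the start joins two of these atoms.

What is new in the product? Both reactants end up in the single molecule `C=[N:5][CH:8](C)[O:2][CH:4](C)C`, with no atom lost. O2 is now an ether oxygen between C8 and C4. C8 now bears O2, N5, its hydrogen and its methyl group.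

The geometries come from B3LYP-D3(BJ)/def2-SVP; the barriers, electronic energies in the gas phase, count from the separated molecules. From M06-2X/def2-TZVP to ωB97M-V/def2-TZVP this step's barrier goes from 65.2 kcal/mol to 63.7 kcal/mol: by -1.5 kcal/mol. Eight of ten of the 121 steps of its class computed alike show a move between -2.4 kcal/mol and -0.1 kcal/mol, with a median of -1.0 kcal/mol: this step lies inside that span. A next step of this class computed alike: its barrier at M06-2X/def2-TZVP plus the class's median, give or take 1.4 kcal/mol, is what to expect at ωB97M-V/def2-TZVP: it held in eight of ten or more of these steps. This step's own sum, 64.2 kcal/mol, misses its barrier at ωB97M-V/def2-TZVP by 0.5 kcal/mol: within the allowance; with nothing added the two barriers lie 1.5 kcal/mol apart; this step is one of the 121 steps counted.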